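What barrier, what lengths of the two changing silicon bonds and what kind of transition state belong to the step `CC(C)CO[C:3](=[O:7])[N:1](C)[SiH3:8]>>CC(C)CO/[C:3]([O:7][SiH3:8])=[N:1]\C`?

The forecaster could see the two drawn structures, the bonds that change, the level and the medium, and it could see no computed number of any kind. The drawing offers the following. In the reactant C3 is a carbonyl carbon that carries O7 as its double-bonded oxygen, the isobutoxy group and N1. N1 carries a methyl group and the silyl group with Si8, and this nitrogen has three single bonds. In the product Si8 is bonded to O7, C3 still carries the isobutoxy group, and N1 keeps its methyl group. Read from left to right, Si8-O7 forms and Si8-N1 breaks, N1-C3 rises to a double bond and C3-O7 drops to a single bond. The silyl group thus passes from N1 to O7, two atoms joined through C3. The isobutoxy group and the methyl group stand outside the bonds that change.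

The step drawn here, read from left to right, is a 1,3-shift of a silyl group from nitrogen to oxygen.

The forecaster pictured a concerted shift in a cyclic arrangement around silicon. It reasoned that silicon would pass through a roughly trigonal bipyramidal geometry with N1 and O7 in the apical positions, a mistaken placement, since the ring through C3 is too small for both to be apical. The forecaster expected both supposedly apical bonds to be stretched well beyond their normal values at the transition state. The forecaster reasoned that oxygen was the better partner for silicon and that the product was the favoured end, so the transition state should be early, with the Si8-N1 bond less stretched than the forming Si8-O7 bond. For the barrier, the forecaster thought that closing the ring at the saddle point would cost energy and that the ease of silicon in hypervalent arrangements would pay back part of that cost. It concluded that the barrier would come from the balance of those two effects.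

The calculation locates a saddle point with a single imaginary frequency of 256i cm-1. Begin with the bond that breaks. The optimised reactant has Si8-N1 measuring 1.78 Å at the reactant end of the path, and the path then reaches Si8-N1 measuring 2.03 Å at the transition state. The forecast of 2.05 Å for Si8-N1 was 0.02 Å too long, which counts as a hit.

Now the bond that forms. On the product side stands Si8-O7 measuring 1.72 Å at the product end of the path. The transition state itself has Si8-O7 measuring 1.92 Å at the transition state. The forecast of 2.15 Å for Si8-O7 was 0.23 Å too long.

How far have the bonds come at that point? By bond order is meant the Wiberg bond order in the IAO basis, by charge the IAO charge, at B3LYP-D3(BJ)/def2-SVP. The two silicon bonds stand at Si8-O7 with a bond order of 0.45 at the transition state and Si8-N1 with a bond order of 0.45. Around C3 the transition state has N1-C3 with a bond order of 1.48 and C3-O7 with a bond order of 1.23. Si8-O7 has made 62% of its change in bond order, and Si8-N1 has made 49% of its change in bond order. The two forming and breaking bonds have made 56% of their change in bond order on average, and the calculation adds a synchronicity of 0.89 at the transition state. In the motion across the saddle point, Si8-O7 makes up 53% of the stretching of the two forming and breaking bonds in the imaginary mode, and Si8-N1 makes up 47% of the stretching of the two forming and breaking bonds in the imaginary mode. The blind forecast that the transition state would be early does not hold: this is a central transition state. Along the path the bonds change in one stage.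

Next come the charges. The migrating atom has a charge of 0.76 e on Si8 at the reactant end of the path and a charge of 0.80 e on Si8 at the transition state. The atom it leaves has a charge of -0.45 e on N1 at the reactant end of the path and a charge of -0.39 e on N1 at the transition state. The atom it joins has a charge of -0.52 e on O7 at the reactant end of the path and a charge of -0.56 e on O7 at the transition state.

What remains is the energy. The level is ωB97X-D/def2-TZVP//B3LYP-D3(BJ)/def2-SVP in the gas phase, the energies are given in enthalpy and a barrier is counted from the minimum at the reactant end of the path, unless something else is named. The step comes with a 12.5 kcal/mol reaction energy between the minima at the two ends of the path, in enthalpy at ωB97X-D/def2-TZVP//B3LYP-D3(BJ)/def2-SVP in the gas phase. At this level the step is uphill, so the forecaster's guess that the product was the favoured end does not hold. The continuum media are quickly dealt with. At B3LYP-D3(BJ)/def2-SVP, in electronic energy, the SMD (solvation model based on density) continuum model of acetonitrile in place of the gas phase moves the barrier, counted from the minimum at the reactant end of the path, by 0.3 kcal/mol: the two values count as about the same. At B3LYP-D3(BJ)/def2-SVP, in electronic energy, the SMD (solvation model based on density) continuum model of toluene in place of the gas phase moves the barrier, counted from the minimum at the reactant end of the path, by 0.1 kcal/mol: the two values count as about the same.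

That leaves the height of the climb. With the saddle point and the minima on both sides kept as optimised at B3LYP-D3(BJ)/def2-SVP, the barrier in enthalpy above the minimum at the reactant end of the path in the gas phase comes to 18.6 kcal/mol at B3LYP-D3(BJ)/def2-SVP, 17.5 kcal/mol at B3LYP-D3(BJ)/6-31G(d), 20.3 kcal/mol at M06-2X/6-311+G(d,p), 15.7 kcal/mol at PBE0-D3(BJ)/def2-TZVP and 17.4 kcal/mol at ωB97X-D/def2-TZVP. The blind forecast of 28.0 kcal/mol for the barrier in enthalpy above the minimum at the reactant end of the path at ωB97X-D/def2-TZVP//B3LYP-D3(BJ)/def2-SVP in the gas phase was 10.6 kcal/mol too high.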